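`C[C:1]1=[CH:8][CH:7]=[CH:5]C1.c1coc(C[CH:2]=[O:9])n1`

Same in both reactions: the aldehyde partner `[O:9]=[CH:2]Cc1ncco1`, with its carbonyl carbon C2, its oxygen O9 and the oxazole ring on the side chain, and a five-membered diene ring with a ring methylene between C1 and C5. The diene differs by one group: `C[C:1]1=[CH:8][CH:7]=[CH:5]C1` for the methyl member, `CC[C:1]1=[CH:8][CH:7]=[CH:5]C1` for the ethyl member. Drawn out for methyl, the reaction is `C[C:1]1=[CH:8][CH:7]=[CH:5]C1.c1coc(C[CH:2]=[O:9])n1>>C[C@:1]12C[C@H:5]([CH:7]=[CH:8]1)[C@@H:2](Cc1ncco1)[O:9]2`, and the ethyl product is `CC[C@]12C=C[C@H](C1)[C@H](Cc1ncco1)O2`.

Reading the drawing: C5-C2 forms and C1-O9 forms, so the aldehyde adds across the two ends of the diene, and the new ring contains both C2 and O9. C2-O9 drops to a single bond, C5-C7 drops to a single bond, C8-C1 drops to a single bond, and C7-C8 rises to a double bond.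

Where is the change? Directly on C1, a reacting atom, the carbon where C1-O9 forms. C5, at the other end of the diene, carries a hydrogen and sits one ring methylene away from C1. In the product C1 has four neighbours other than hydrogen: the varied group, the ring methylene, C8 and O9.

Open questions. Does swapping methyl for ethyl on C1 move the barrier at all, and by how much? Does it touch C1-O9, the bond on that same carbon? Does C5-C2 notice? Does the end of the step shift?

What follows is electronic energy at ωB97M-V/def2-TZVP on geometries from B3LYP-D3(BJ)/def2-SVP in the gas phase, with each barrier counted from the separated molecules, wherever nothing else is named. Now the barrier itself. Going from the methyl member to the ethyl member lowers the barrier in electronic energy above the separated molecules at ωB97M-V/def2-TZVP//B3LYP-D3(BJ)/def2-SVP in the gas phase by 1.3 kcal/mol, from 17.4 kcal/mol to 16.1 kcal/mol.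

Next the two transition states, one at a time. In each, the reacting atoms form a ring of six atoms, and the shape is exo. By bond order is meant the Wiberg bond order in the IAO basis, at B3LYP-D3(BJ)/def2-SVP.

Start with C1-O9, the bond on the carbon that carries the group. How does it stand against C5-C2 in the methyl member? At the transition state of the methyl member, C1-O9 is less advanced than C5-C2. Now the ethyl member, same two bonds: C5-C2 is further along than C1-O9 at the transition state of the ethyl member.

How far has each bond come, and how evenly does the pair change, with the members side by side? The two members are about the same in the mean share of their change in bond order that the two forming bonds have made, the share of its change in bond order that C5-C2 has made, the share of its change in bond order that C1-O9 has made and the synchronicity, all at the transition state. Where along the path do the saddle points sit? The transition state is central in both members.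

Then the end of the step. The reaction energy in electronic energy between the separate, relaxed molecules of the two sides at ωB97M-V/def2-TZVP//B3LYP-D3(BJ)/def2-SVP in the gas phase for the methyl member, -16.1 kcal/mol, and that for the ethyl member, -16.3 kcal/mol, are about the same.

And the two barriers once more, from the geometry calculation? The barrier in electronic energy above the separated molecules at B3LYP-D3(BJ)/def2-SVP in the gas phase for the methyl member, 12.9 kcal/mol, and that for the ethyl member, 12.3 kcal/mol, are about the same.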